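What happens when this nitrile imine meets this alkene, and how high is the barrier?

Let us start with what sits at the reacting atoms in `[CH:2]#[N+:9][NH-:8].CC/[CH:1]=[CH:7]\C>>CC[C@H:1]1[CH:2]=[N:9][NH:8][C@H:7]1C`: C2 carries one hydrogen, N8 carries one hydrogen, C1 carries an ethyl group and one hydrogen, and C7 carries a methyl group and one hydrogen. As drawn, from left to right, this step is a 1,3-dipolar cycloaddition of a nitrile imine to an alkene.

The nitrile imine `[CH:2]#[N+:9][NH-:8]` is a chain of three heavy atoms, C2, N9 and N8. C2 is joined to N9 by a triple bond, N9 bears the formal positive charge, and N8 bears the formal negative charge. N9 carries nothing beyond its two neighbours in the chain. The alkene `CC/[CH:1]=[CH:7]\C` has five carbons in all, its double bond joins C1 and C7, and the ethyl and methyl groups are drawn cis across that bond.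

Now match the ends of the chain to the ends of the double bond. Two bonds form in this step: C2-C1, a new carbon-carbon bond, and N8-C7, a new carbon-nitrogen bond. C2-N9 drops to a double bond, and C1-C7 drops to a single bond. At the saddle point the five reacting atoms form a ring.

The product `CC[C@H:1]1[CH:2]=[N:9][NH:8][C@H:7]1C` holds a five-membered ring of C1, C2, N9, N8 and C7, with both formal charges gone. C1 and C7 are now stereocentres, bearing the ethyl and methyl groups respectively.

Electronic energies in the gas phase, barriers from the separated molecules; both levels on geometries from B3LYP-D3(BJ)/def2-SVP. This step's barrier reads 6.3 kcal/mol at B3LYP-D3(BJ)/def2-SVP and 8.6 kcal/mol at B3LYP-D3(BJ)/def2-TZVP, a move by +2.3 kcal/mol. In its class, 173 steps computed alike, the same change comes to +2.6 kcal/mol in the median and to between +2.1 kcal/mol and +3.9 kcal/mol in eight of ten: this step lies inside that span. What to allow for on a next step of this class computed alike: 1.3 kcal/mol around the barrier at B3LYP-D3(BJ)/def2-SVP with the class's median added, as in eight of ten or more of these steps. For this step too the sum came within the allowance: 8.9 kcal/mol, 0.3 kcal/mol from its barrier at B3LYP-D3(BJ)/def2-TZVP; without the median added the miss is 2.3 kcal/mol; this step is one of the 173 steps counted.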